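Study notes on the azide step. Start from the drawing: `N#Cc1ccc([N:6]=[N+:9]=[N-:2])cc1.C[C:1](CC#N)=[CH2:8]>>C[C@:1]1(CC#N)[N:6](c2ccc(C#N)cc2)[N:9]=[N:2][CH2:8]1`. N6 is the azide nitrogen on the aryl ring, and that ring has a cyano group para to it. N9 is the central azide nitrogen and N2 the terminal one. C1 carries a methyl group and a cyanomethyl group, while C8 is a bare methylene end. So N6-C1 and N2-C8 are the two bonds that form, and a ring of five atoms closes. C1-C8 drops to a single bond, and so does N6-N9.

As drawn, from left to right, this step is a 1,3-dipolar cycloaddition of an azide to an alkene.

The forecaster reasoned that the cyanomethyl group would slightly reduce the alkene's nucleophilicity and the methyl group would slightly raise it. The forecaster concluded that a fairly ordinary alkene like this would be a poor partner for the azide. Trading a carbon-carbon double bond and an azide for two sigma bonds should release energy. The forecaster thought the azide's lost stabilisation and the new quaternary centre at C1 would trim that gain.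

Convention for these notes: unless something else is named, an energy here is an electronic energy at ωB97M-V/def2-TZVP on geometries from B3LYP-D3(BJ)/def2-SVP in the gas phase and a barrier is counted from the separated molecules. The calculation gives a barrier that comes to 19.0 kcal/mol above the separated molecules, in electronic energy at ωB97M-V/def2-TZVP//B3LYP-D3(BJ)/def2-SVP in the gas phase. The blind forecast of 23.0 kcal/mol for the barrier in electronic energy above the separated molecules at ωB97M-V/def2-TZVP//B3LYP-D3(BJ)/def2-SVP in the gas phase proved 4.0 kcal/mol too high.

Now through the kinds of energy, one at a time. Zero-point energy comes next, with a barrier that comes to 19.9 kcal/mol above the separated molecules, in electronic energy with zero-point energy at ωB97M-V/def2-TZVP//B3LYP-D3(BJ)/def2-SVP in the gas phase. The enthalpy of activation is the heat content of the saddle point minus that of the starting molecules, so it takes in zero-point energy, thermal energy and the pressure-volume term. For this quantity the calculation places a barrier that comes to 19.4 kcal/mol above the separated molecules, in enthalpy at ωB97M-V/def2-TZVP//B3LYP-D3(BJ)/def2-SVP in the gas phase. Free energy brings a barrier that comes to 33.2 kcal/mol above the separated molecules, in free energy (harmonic, 1 atm) at ωB97M-V/def2-TZVP//B3LYP-D3(BJ)/def2-SVP in the gas phase. At B3LYP-D3(BJ)/def2-SVP in the gas phase, free energy (harmonic, 1 atm) in place of electronic energy raises the barrier, counted from the separated molecules, by 14.2 kcal/mol. Treating the low modes differently gives a barrier that comes to 34.1 kcal/mol above the separated molecules, in free energy (low modes after Grimme, 1 atm) at ωB97M-V/def2-TZVP//B3LYP-D3(BJ)/def2-SVP in the gas phase. A change of standard state leads to a barrier that comes to 31.3 kcal/mol above the separated molecules, in free energy (harmonic, 1 M) at ωB97M-V/def2-TZVP//B3LYP-D3(BJ)/def2-SVP in the gas phase. With both changes made, the figure is a barrier that comes to 32.2 kcal/mol above the separated molecules, in free energy (low modes after Grimme, 1 M) at ωB97M-V/def2-TZVP//B3LYP-D3(BJ)/def2-SVP in the gas phase.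

Next, where the count begins. The saddle point stands at a barrier that comes to 26.5 kcal/mol above the complex of the two partners, in electronic energy at ωB97M-V/def2-TZVP//B3LYP-D3(BJ)/def2-SVP in the gas phase. The same zero carries a barrier that comes to 29.0 kcal/mol above the complex of the two partners, in free energy (harmonic, 1 M) at ωB97M-V/def2-TZVP//B3LYP-D3(BJ)/def2-SVP in the gas phase.

The gap between the two zeros has a size of its own. Counted from the complex of the two partners the barrier in electronic energy at B3LYP-D3(BJ)/def2-SVP in the gas phase is 9.0 kcal/mol higher than counted from the separated molecules. Keep basis-set superposition in mind: with a double-zeta basis, partners that sit close use each other's basis functions, so the complex and the saddle point both come out a few kcal/mol too low relative to the separated molecules.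

Now where the step leads. The two sides give a -28.3 kcal/mol reaction energy between the separate, relaxed molecules of the two sides, in electronic energy at ωB97M-V/def2-TZVP//B3LYP-D3(BJ)/def2-SVP in the gas phase. The blind forecast of -22.0 kcal/mol for the reaction energy in electronic energy between the separate, relaxed molecules of the two sides at ωB97M-V/def2-TZVP//B3LYP-D3(BJ)/def2-SVP in the gas phase proved 6.3 kcal/mol too high. The path ends with a -19.9 kcal/mol reaction energy between the minima at the two ends of the path, in electronic energy at ωB97M-V/def2-TZVP//B3LYP-D3(BJ)/def2-SVP in the gas phase. The same path has a -16.0 kcal/mol reaction energy between the minima at the two ends of the path, in electronic energy at B3LYP-D3(BJ)/def2-SVP in the gas phase.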